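The step is drawn here: `O=c1c(/C=C\c2cccnc2)coc2cc[c:3]([Br:1])cc12.[Cu:2]<-1(<-[n]2c(-c3cc(C(C)(C)C)cc[n]13)cc(cc2)C(C)(C)C)[N:4]1C(CCC1)=O>>[Cu:2]<-1([Br:1])(<-[n]2ccc(cc2-c2cc(cc[n]21)C(C)(C)C)C(C)(C)C)([c:3]1ccc2c(c1)c(c(co2)/C=C\c1cnccc1)=O)[N:4]1CCCC1=O`. Start at the pyridine ring at one end of the aryl halide, where an alkene link sits on the carbon once removed from the ring nitrogen. That link joins the ring carbon beside the ketone of a chromone core, whose pyranone ring also holds the ring oxygen. Fused to this ring is a benzene ring, and there C3 carries Br1. From Br1 the drawing crosses to the second partner, with Cu2 at its centre. Both energies and geometries were taken from a neural network potential named OrbMol v2. In the starting complex Cu2 carries di-tert-butylbipyridine and a deprotonated pyrrolidinone. The bipyridine reaches Cu2 through both ring nitrogens, and the pyrrolidinone through N4, the ring nitrogen beside its carbonyl carbon. Arrows in the drawing mark ligands that give both electrons of the bond.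

What kind of step is this? As drawn, the step is an oxidative addition of an aryl halide to a neutral copper complex. Which atoms change partners? In the drawing Cu2-C3 and Cu2-Br1 form while C3-Br1 breaks. How do the two partners stand at the outset? The two molecules form a single complex at the start, and the aryl halide is not yet bound to Cu2 at the start, and its approach is part of the climb. Which spin state do the calculations take? All three points were computed with paired spins, as a singlet.

How does the bond from C3 to Br1 fare along the way? C3-Br1 is 1.89 Å before the step, 2.27 Å in the transition structure and 3.08 Å after the step. How far has the metal reached its new partners? Cu2-C3 is 2.01 Å in the transition structure and 1.89 Å after the step, and Cu2-Br1 moves from 2.37 Å in the transition state to 2.34 Å after the step. What happens at the metal itself? The angle C3-Cu2-Br1 moves from 62° in the transition structure to 93° after the step. Cu2-N4 passes from 1.97 Å at the saddle point to 1.89 Å after the step, and at the transition state the angle N4-Cu2-C3 is 99°, after the step 82°.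

What remains is the energy of the step. OrbMol v2 approximates ωB97M-V/def2-TZVPD; a small network trained at this level on like steps corrected its electronic energies. The electronic energies hold no zero-point energy. Gas-phase electronic energy is meant, measured from the first minimum. The step demands a climb of 24.4 kcal/mol to the saddle point. The barrier counts from one arrangement and conformer of the partners, and a lower one may exist. The end lies 16.5 kcal/mol above the start, which leaves 7.9 kcal/mol for the reverse step. One nitrogen of the chelating ligand is held only loosely by copper once this step has ended.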